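`O=[C:2]([CH:8]=[N+:9]=[N-:7])[CH2:5]C1CCCC1`

C5-C8 is the new bond here, and two bonds are lost: C5-C2 and C8-N9. Start with the drawing of the reactant, `O=[C:2]([CH:8]=[N+:9]=[N-:7])[CH2:5]C1CCCC1`. C2 is the ketone carbon, bonded to oxygen, to C8 and to C5. C8 carries the diazo unit, with N9 attached to it and N7 at the end, a formal plus charge on N9 and a formal minus charge on N7. C5 is a methylene carbon that holds a cyclopentane ring.

So the methylene carbon has to change its neighbour, from C2 to C8, and the two nitrogens leave as `[N:7]#[N:9]`. C2-C8 rises to a double bond, which gives `O=[C:2]=[CH:8][CH2:5]C1CCCC1`, where C2 has double bonds to both oxygen and C8. N9-N7 becomes the triple bond of the departing nitrogen molecule. All of these changes belong to one step, over one saddle point.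

As a synthetic chemist, I want to know what to write down when someone says "the barrier". How high does that saddle point stand above the starting diazo ketone? And if the structures stay put and only the method changes, what figure comes out each time?

What follows is electronic energy at ωB97M-V/def2-TZVP on geometries from B3LYP-D3(BJ)/def2-SVP in the gas phase wherever nothing else is named, with each barrier counted from the reactant at its lowest located minimum. On that footing, the calculation arrives at a barrier of 33.4 kcal/mol in electronic energy above the reactant at its lowest located minimum at ωB97M-V/def2-TZVP//B3LYP-D3(BJ)/def2-SVP in the gas phase.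

Now I leave every structure alone and swap the method alone. Keeping the structures of the saddle point and of the minima on both sides as B3LYP-D3(BJ)/def2-SVP gave them, the barrier in electronic energy above the reactant at its lowest located minimum in the gas phase is 43.6 kcal/mol at B3LYP-D3(BJ)/def2-SVP, 40.7 kcal/mol at B3LYP/6-31G(d), 42.5 kcal/mol at PBE0-D3(BJ)/def2-TZVP, 37.6 kcal/mol at ωB97X-D/6-311+G(d,p) and 33.4 kcal/mol at ωB97M-V/def2-TZVP. Two of these figures can also be read as a shift from the method that supplied the geometries. For the older functional and basis set, going from B3LYP-D3(BJ)/def2-SVP to B3LYP/6-31G(d)//B3LYP-D3(BJ)/def2-SVP, in electronic energy in the gas phase, lowers the barrier, counted from the reactant at its lowest located minimum, by 2.9 kcal/mol. For the range-separated option, going from B3LYP-D3(BJ)/def2-SVP to ωB97X-D/6-311+G(d,p)//B3LYP-D3(BJ)/def2-SVP, in electronic energy in the gas phase, lowers the barrier, counted from the reactant at its lowest located minimum, by 5.9 kcal/mol.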